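The bonds to be made and broken are named by the labels of `[H]/N=C(N)\[C:4](=N/[H])[C:9](=[O:3])[NH:2]N>>[O+:3]#[C-:9].[H]/N=C(N)\[C:4](=N/[H])[NH:2]N`: N2-C4 forms, while C9-C4 and N2-C9 break. A class here gathers steps in which the same bonds change; in this step a carbon-nitrogen bond forms, a carbon-carbon bond breaks, a carbon-nitrogen bond breaks and a carbon-oxygen double bond becomes a triple bond; its fellow members are steps that start from one molecule, from a public data set, recomputed here. Membership goes by the changing bonds and by which of them share an atom, not by what else the molecule bears; the largest member has 10 non-hydrogen atoms.

One molecule enters the step and two leave it. The reactant, `[H]/N=C(N)\[C:4](=N/[H])[C:9](=[O:3])[NH:2]N`, is an open-chain hydrazide with no ring as drawn. Its carbonyl carbon C9 has three neighbours: O3 through a double bond, and N2 and C4 through single bonds. N2 bears one hydrogen and a terminal amino nitrogen. C4 carries an imine nitrogen with its hydrogen through a double bond, and its remaining neighbour is a carbon that bears a second imine nitrogen and an amino group. In the reactant, C9 is the one atom that stands between C4 and N2. At the saddle point, three of the four labelled atoms form a ring, and the other labelled atom lies outside it. One product is carbon monoxide, `[C-:9]#[O+:3]`, where C9 bears O3 alone, with a formal negative charge on C9 and a formal positive charge on O3. The other is `[H]/N=C(N)\[C:4](=N/[H])[NH:2]N`, where the new N2-C4 bond joins the two atoms directly.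

The two barriers are taken from the minimum at the reactant end of the path; one level serves throughout, B3LYP-D3(BJ)/def2-SVP in the gas phase, for geometries and harmonic frequencies too; in this class one molecule passes through the saddle point. A barrier with zero-point energy is the electronic barrier plus the change in the energy that vibrations retain at absolute zero. This step has an electronic barrier of 83.7 kcal/mol; with zero-point energy it stands at 79.9 kcal/mol: a correction of -3.8 kcal/mol. Over 61 counted steps of the class: a median correction of -3.0 kcal/mol, -3.6 kcal/mol to -2.3 kcal/mol for four in five; this step's correction lies under that range. To estimate a further step of this class, take 3.0 kcal/mol off its electronic barrier and expect to be within 0.7 kcal/mol, as for at least four in five counted steps. On this step the rule predicts 80.7 kcal/mol, the calculation finds 79.9 kcal/mol, 0.8 kcal/mol away, outside the margin.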